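Which bonds have to be made, and which broken, in `COC(=O)[N-:2][N+:4](C)=[CH2:6].C[CH:5]=[CH2:1]>>COC(=O)[N:2]1[N:4](C)[CH2:6][C@@H:5](C)[CH2:1]1`? The step drawn here, read from left to right, is a 1,3-dipolar cycloaddition of an azomethine imine to an alkene. Start with the new bonds: C6-C5 forms, and N2-C1 forms. What gives way to them? C6-N4 drops to a single bond, and C5-C1 drops to a single bond. Now look at what each molecule is. On the left you have the dipole `[CH2:6]=[N+:4](C)[N-:2]C(=O)OC`, a neutral molecule with two formal charges: N4 carries the positive one and N2 the negative one. What sits at N2? A methoxycarbonyl group. At N4 you find a methyl group, and C6 is a methylene end. The alkene is propene, `[CH2:1]=[CH:5]C`: C5 carries a methyl group and one hydrogen, and C1 is its methylene end. On the right you have a single molecule, `COC(=O)[N:2]1[CH2:1][C@H:5](C)[CH2:6][N:4]1C`. Its ring has five atoms. Going round it, you meet N2, N4, C6, C5 and C1. Which formal charges do you find there? None: both nitrogens are neutral as drawn. C5 is a stereocentre in the product, drawn with one configuration. The energies are electronic, in the gas phase; both levels are run on one set of geometries, from B3LYP-D3(BJ)/def2-SVP; a reaction energy is the difference between the separate, relaxed molecules of the two sides. The reaction energy of this step is -49.7 kcal/mol at B3LYP-D3(BJ)/def2-SVP, -41.3 kcal/mol at B3LYP-D3(BJ)/def2-TZVP, a shift of +8.4 kcal/mol. Within the class, over 238 counted steps, the shift has a median of +8.8 kcal/mol, eight of ten from +8.0 kcal/mol to +10.1 kcal/mol; among those counted, this step lies inside that span. Given a further step of the class, the estimate of the reaction energy at B3LYP-D3(BJ)/def2-TZVP is the value at B3LYP-D3(BJ)/def2-SVP plus 8.8 kcal/mol, usually to within 1.3 kcal/mol, that span's farthest reach from its median; it is the shift's spread that the margin measures: how near either level comes to the true value is another matter. Worked on this step, -49.7 kcal/mol plus 8.8 kcal/mol makes -40.9 kcal/mol; the value computed at B3LYP-D3(BJ)/def2-TZVP is -41.3 kcal/mol, a gap of 0.4 kcal/mol, inside the margin.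

How often such an estimate holds was counted on some computed cases of the class; for further cases it may hold less often.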